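`Cl[c:6]1nc[cH:8][n:9][n:4]1.COC(C[C:7]#[CH:5])OC`

Chlorine sits on C6 and hydrogen on C8 of the six-membered ring on the left, with N4 beside C6 and N9 beside C8, as you can see in the reaction as drawn: `Cl[c:6]1nc[cH:8][n:9][n:4]1.COC(C[C:7]#[CH:5])OC>>COC(C[c:7]1[c:6](Cl)nc[cH:8][cH:5]1)OC.[N:9]#[N:4]`. The step drawn here, read from left to right, is a Diels-Alder reaction of a triazine or pyridazine with an alkyne in which dinitrogen leaves in the same kinetic step. From the saddle point the path followed at this level leads down to the aromatic ring and dinitrogen and passes the bicyclic adduct's geometry without stopping at a minimum.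

What are the two molecules? The ring is a triazine with three nitrogens and three carbons: N4 and N9 are bonded to each other, and a third ring nitrogen lies between C6 and an unlabelled ring carbon that bears hydrogen. Its partner is a terminal alkyne. C5 carries hydrogen, and C7 carries a methylene group joined to a carbon with two methoxy groups, the dimethyl acetal.

Which bonds form? C6-C7 forms and C8-C5 forms: the chlorine-bearing carbon meets the substituted end of the alkyne, and the hydrogen-bearing C8 meets the terminal end. Which bonds break? C6-N4 breaks and N9-C8 breaks. N4 and N9 leave as dinitrogen, with a triple bond between them.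

And what is new in the product you are left with? A pyridine ring, in which C7-C5, drawn triple in the alkyne, is now a ring bond. C6 bears chlorine, C7 bears the acetal side chain, and C5 and C8 bear one hydrogen each.

The geometries come from B3LYP-D3(BJ)/def2-SVP; the barriers, electronic energies in the gas phase, count from the separated molecules. The barrier of this step: 18.2 kcal/mol at B3LYP-D3(BJ)/def2-SVP; 22.1 kcal/mol at B3LYP-D3(BJ)/def2-TZVP; the move, +3.9 kcal/mol. In its class 296 steps are computed alike, median move +3.5 kcal/mol; eight of ten are found in the span from +2.7 kcal/mol to +5.0 kcal/mol: this step lies inside that span. What carries over to a next step computed alike is the barrier at B3LYP-D3(BJ)/def2-SVP plus the class's median, with an allowance of 1.5 kcal/mol, as an estimate of the barrier at B3LYP-D3(BJ)/def2-TZVP: in eight of ten cases or more a counted step stayed within the allowance. Left as it stands, this step's 18.2 kcal/mol at B3LYP-D3(BJ)/def2-SVP lies 3.9 kcal/mol from its barrier at B3LYP-D3(BJ)/def2-TZVP; the median puts the sum at 21.7 kcal/mol, a distance of 0.4 kcal/mol: within the allowance. This step is not among the 296 steps counted.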